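What has to be known first? What sits on the reacting atoms in `C[C:2](=O)[O:7]/[CH:5]=[CH:3]\[CH:1]=[N:9]\C(F)(F)F>>C[C:2](=O)[N:9](C(F)(F)F)/[CH:1]=[CH:3]\[CH:5]=[O:7]`. On the left, C2 carries a methyl group and a carbonyl oxygen and is bound to O7. O7 stands on C5, at one end of the three-carbon chain C5, C3, C1. N9, double-bonded to C1 at the other end, carries the trifluoromethyl group. Which bonds must change? N9-C2 forms and O7-C2 breaks. Along the chain, C1-C3 and C5-O7 rise to double bonds, and N9-C1 and C3-C5 drop to single bonds. The step drawn here, read from left to right, is a 1,5-shift of an acyl group from oxygen to nitrogen.

How high should the climb be? The forecaster reasoned that the trifluoromethyl group would make N9 a poor nucleophile. It argued that positive character on that nitrogen would cost energy in the transition state. The forecaster judged O7 to be only a moderately good leaving partner. It expected a tetrahedral-like distortion at C2 to add to the cost. The forecaster concluded that the barrier should stand above that of a simple acyl shift between atoms of comparable nucleophilicity. And where should the step end? The forecaster thought that the new amide-type bond and the conjugated aldehyde should outweigh the lost imine double bond. It expected the step to release energy.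

Before any number can be weighed, its terms must be plain: energies are given in electronic energy at ωB97M-V/def2-TZVP//B3LYP-D3(BJ)/def2-SVP in the gas phase, unless something else is named, and a barrier is counted from the reactant at its lowest located minimum. So how high is the climb? The calculation finds a barrier in electronic energy above the reactant at its lowest located minimum at ωB97M-V/def2-TZVP//B3LYP-D3(BJ)/def2-SVP in the gas phase that comes to 20.4 kcal/mol. The blind forecast of 28.0 kcal/mol for the barrier in electronic energy above the reactant at its lowest located minimum at ωB97M-V/def2-TZVP//B3LYP-D3(BJ)/def2-SVP in the gas phase lies 7.6 kcal/mol over the calculated value.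

Does the count depend on where it starts? The minimum where the path itself begins gives a barrier in electronic energy above the minimum at the reactant end of the path at ωB97M-V/def2-TZVP//B3LYP-D3(BJ)/def2-SVP in the gas phase that comes to 15.3 kcal/mol.

Does the height depend on the method? Keeping the structures of the saddle point and of the minima on both sides as B3LYP-D3(BJ)/def2-SVP gave them, the barrier in electronic energy above the reactant at its lowest located minimum in the gas phase is 15.9 kcal/mol at B3LYP-D3(BJ)/def2-SVP, 16.8 kcal/mol at B3LYP-D3(BJ)/6-31G(d), 16.2 kcal/mol at PBE0-D3(BJ)/def2-SVP, 21.5 kcal/mol at ωB97X-D/def2-TZVP and 20.4 kcal/mol at ωB97M-V/def2-TZVP. What does each change do against the level that supplied the structures? To begin, going from B3LYP-D3(BJ)/def2-SVP to B3LYP-D3(BJ)/6-31G(d)//B3LYP-D3(BJ)/def2-SVP, in electronic energy in the gas phase, moves the barrier, counted from the reactant at its lowest located minimum, by 0.9 kcal/mol, which counts as about the same. Next, going from B3LYP-D3(BJ)/def2-SVP to PBE0-D3(BJ)/def2-SVP//B3LYP-D3(BJ)/def2-SVP, in electronic energy in the gas phase, moves the barrier, counted from the reactant at its lowest located minimum, by 0.3 kcal/mol, which counts as about the same. Then, going from B3LYP-D3(BJ)/def2-SVP to ωB97X-D/def2-TZVP//B3LYP-D3(BJ)/def2-SVP, in electronic energy in the gas phase, raises the barrier, counted from the reactant at its lowest located minimum, by 5.6 kcal/mol.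

Does a surrounding continuum move the climb? For one solvent, going from the gas phase to a conductor-like polarizable continuum model of acetonitrile at B3LYP-D3(BJ)/def2-SVP, in electronic energy, raises the barrier, counted from the reactant at its lowest located minimum, by 1.1 kcal/mol. Beside it, going from the gas phase to the SMD (solvation model based on density) continuum model of acetonitrile at B3LYP-D3(BJ)/def2-SVP, in electronic energy, moves the barrier, counted from the reactant at its lowest located minimum, by 0.3 kcal/mol, which counts as about the same. For the other solvent, going from the gas phase to a conductor-like polarizable continuum model of toluene at B3LYP-D3(BJ)/def2-SVP, in electronic energy, moves the barrier, counted from the reactant at its lowest located minimum, by 0.6 kcal/mol, which counts as about the same, and going from the gas phase to the SMD (solvation model based on density) continuum model of toluene at B3LYP-D3(BJ)/def2-SVP, in electronic energy, moves the barrier, counted from the reactant at its lowest located minimum, by 0.5 kcal/mol, which counts as about the same.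

Where does the step lead? The path ends with a reaction energy of 1.1 kcal/mol in electronic energy between the minima at the two ends of the path at ωB97M-V/def2-TZVP//B3LYP-D3(BJ)/def2-SVP in the gas phase. The geometry's own level has a reaction energy of -1.0 kcal/mol in electronic energy between the minima at the two ends of the path at B3LYP-D3(BJ)/def2-SVP in the gas phase. The step shows a reaction energy of 6.2 kcal/mol in electronic energy between the separate, relaxed molecules of the two sides at ωB97M-V/def2-TZVP//B3LYP-D3(BJ)/def2-SVP in the gas phase. The blind forecast of -8.0 kcal/mol for the reaction energy in electronic energy between the separate, relaxed molecules of the two sides at ωB97M-V/def2-TZVP//B3LYP-D3(BJ)/def2-SVP in the gas phase lies 14.2 kcal/mol under the calculated value.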